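The reaction as drawn: `[CH:3]#[N+:6][O-:8].COC[C:4](C(F)F)=[O:9]>>COC[C@@:4]1(C(F)F)[O:8][N:6]=[CH:3][O:9]1`. The step drawn here, read from left to right, is a 1,3-dipolar cycloaddition of a nitrile oxide to a carbonyl group.

Two bonds have to be made, C3-O9 from the carbon end of the nitrile oxide to the carbonyl oxygen, and O8-C4 from the oxygen end to the carbonyl carbon; no atom has to part from a neighbour. C3-N6, the triple bond of the nitrile oxide, drops to a double bond. O9-C4, the carbonyl double bond, drops to a single bond.

One partner is `[CH:3]#[N+:6][O-:8]`, a chain of three heavy atoms: C3, N6 and O8. C3 carries one hydrogen. N6 bears a formal positive charge and has no substituent of its own, and O8, with a formal negative charge, ends the chain. The other partner is `COC[C:4](=[O:9])C(F)F`, a ketone. Its carbonyl carbon C4 bears a methoxymethyl group and a difluoromethyl group, and O9 is bonded to C4 alone. The two fluorines stand on the carbon next to C4, and the ether oxygen of the methoxymethyl group is one carbon away from C4. Neither group has a bond that changes in this step.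

At the saddle point the reacting atoms form a ring of five atoms.

The product, `COC[C@:4]1(C(F)F)[O:9][CH:3]=[N:6][O:8]1`, has a new five-membered ring of C4, O8, N6, C3 and O9, and it carries no formal charges. C3 keeps its hydrogen, and C4 now bears two ring oxygens beside its methoxymethyl and difluoromethyl groups, which makes it a stereocentre as drawn.

Gas phase, electronic energies, barriers from the separated molecules; the geometries come from B3LYP-D3(BJ)/def2-SVP. 10.3 kcal/mol at B3LYP-D3(BJ)/def2-SVP, 12.8 kcal/mol at ωB97M-V/def2-TZVP: this step's barrier moves by +2.5 kcal/mol between the two. The class's own record, 42 steps computed alike: a median move of +2.0 kcal/mol, eight of ten from +1.5 kcal/mol to +2.7 kcal/mol: this step lies inside that span. Add the class's median to a barrier at B3LYP-D3(BJ)/def2-SVP: in eight of ten or more of these steps the sum lay within 0.7 kcal/mol of the barrier at ωB97M-V/def2-TZVP; on a next step of the class allow for as much. For this step the sum is 12.3 kcal/mol and the barrier at ωB97M-V/def2-TZVP 12.8 kcal/mol: 0.5 kcal/mol apart, within the allowance; with nothing added the two barriers lie 2.5 kcal/mol apart; this step is one of the 42 steps counted.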